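Notes to self, starting at the reactant end, where the two partners are still two separate molecules. One is `C/[N+:8]([CH2-:2])=[CH:3]/C#N`: N8 carries a positive formal charge and a methyl group, C2 is a methylene end with a negative formal charge, and C3 is doubly bonded to N8 and bears the cyano group. The other is `COC(=O)[CH:1]=[CH2:6]`: C1 carries the ester group, C6 is the plain methylene end of the alkene. The product is `COC(=O)[C@H:1]1[C@H:3](C#N)[N:8](C)[CH2:2][CH2:6]1`, a five-membered ring made of C1, C3, N8, C2 and C6.

Reading the drawings against each other: C3-C1 forms and C2-C6 forms, so the ring closes at two places. That puts the cyano-bearing carbon next to the ester-bearing carbon, and joins the two methylene ends. C1-C6 drops to a single bond, and so does N8-C3. The transition state is the endo one, with the ester carbonyl group s-cis to the reacting C1-C6 double bond.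

Questions to carry along the path. Do the two new bonds change as a pair or in sequence? Where on the path does the transition state lie? How high is the climb?

Two conventions to fix now. For bonding, by bond order is meant the Wiberg bond order in the IAO basis. For the rest, energies are given in electronic energy at B3LYP-D3(BJ)/def2-SVP in the gas phase, unless something else is named, and a barrier is counted from the complex of the two partners.

Now the walk. The thing to look at near the start of the stretch is how wide the two gaps between the partners are, and what the energy is there. In the calculation, 1% into the stretch of the path in which the bonds change, the electronic energy at B3LYP-D3(BJ)/def2-SVP in the gas phase stands at 0.7 kcal/mol above the complex of the two partners; C3-C1 is 2.84 Å long (bond order 0.07), C2-C6 is 2.63 Å long (0.12).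

Next, the location of the top. On the computed path, the transition state lies at 25% of the stretch of the path in which the bonds change. By the other yardstick, judged by how far the bond changes have come, the transition state is early.

The height itself: the saddle point stands for a barrier of 2.3 kcal/mol in electronic energy above the complex of the two partners at B3LYP-D3(BJ)/def2-SVP in the gas phase. A single point on the same geometry gives a barrier of 4.0 kcal/mol in electronic energy above the complex of the two partners at ωB97M-V/def2-TZVP//B3LYP-D3(BJ)/def2-SVP in the gas phase.

Then the question of sequence. Each new bond has a midpoint of its own change, and those can be located separately. For the bond between the methylene ends, C2-C6 is half changed at 37% of the stretch of the path in which the bonds change. For the bond between the two substituted carbons, C3-C1 is half changed at 65% of that stretch. The computed sequence is that along the path C2-C6 changes before C3-C1. As for whether anything interrupts the walk, the path has a single stage.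

What remains is the product end. The things to check there are the two ring-closing distances against what a finished ring needs, and where the energy has got to. Close to the end of the stretch, 97% into the stretch of the path in which the bonds change, the electronic energy at B3LYP-D3(BJ)/def2-SVP in the gas phase stands at 34.4 kcal/mol below the complex of the two partners; C3-C1 is 1.76 Å long (bond order 0.82), C2-C6 is 1.56 Å long (0.98).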